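Which bonds have to be made and broken, atom by atom, can be read from the labelled reaction `O=Cc1ccc([C:7]#[N+:9][S-:4])cc1.Br[C:3]#[CH:1]>>O=Cc1ccc(-[c:7]2[n:9][s:4][c:3](Br)[cH:1]2)cc1`.

As drawn, from left to right, this step is a 1,3-dipolar cycloaddition of a nitrile sulfide to an alkyne.

Two molecules stand on the reactant side. The nitrile sulfide `O=Cc1ccc([C:7]#[N+:9][S-:4])cc1` is a benzene ring that carries an aldehyde group and, para to it, a three-atom unit. In that unit C7 is bonded to the ring, C7-N9 is drawn as a triple bond, N9 has a formal positive charge and S4 has a formal negative charge. The partner `Br[C:3]#[CH:1]` is bromoacetylene, in which C1-C3 is drawn as a triple bond, C3 bears the bromine and C1 bears the hydrogen.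

One molecule stands on the product side: `O=Cc1ccc(-[c:7]2[n:9][s:4][c:3](Br)[cH:1]2)cc1`, an isothiazole with a five-membered ring made up of C7, N9, S4, C3 and C1. Two bonds form. The new bond C7-C1 joins the aryl-bearing carbon of the nitrile sulfide to the hydrogen-bearing carbon of the alkyne, and the new bond S4-C3 joins the sulfur to the bromine-bearing carbon. No bond breaks in the drawing, and no atom leaves. Both triple bonds of the reactant side are drawn as ring bonds in the product. The product has no formal charges on N9 and S4.

In this class two molecules become one; the level is B3LYP-D3(BJ)/def2-SVP in the gas phase, for geometries and harmonic frequencies too; both reaction energies are taken between the separate, relaxed molecules of the two sides, the reactant side's energy being taken off the product side's; free energies are for ideal gases at 298.15 K, each species at 1 atm.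

This step has an electronic reaction energy of -84.8 kcal/mol; in free energy it stands at -68.8 kcal/mol: a correction of +16.0 kcal/mol.

+13.4 kcal/mol is the entropy term by itself: two freely moving molecules have become one, which trades translation and rotation for vibration; the rest of the correction, +2.6 kcal/mol, is zero-point energy and thermal enthalpy.

Taking every class together, over 22,021 computed steps in which two molecules become one, none larger than 28 non-hydrogen atoms, the corrections have their median at +18.1 kcal/mol; +16.1 kcal/mol to +19.7 kcal/mol holds four in five; without a class to go by, the estimate is the electronic reaction energy plus 18.1 kcal/mol, give or take 2.0 kcal/mol. The margin is too narrow for some kinds of joining, though, whose correction is only about 15 kcal/mol.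

Narrowed to this class (396 counted steps) the median correction is +17.4 kcal/mol and four in five fall between +15.9 kcal/mol and +19.4 kcal/mol; this step's own correction lies inside that range.

On a further step of the class the estimate of the reaction energy in free energy is its electronic reaction energy plus 17.4 kcal/mol, give or take 2.0 kcal/mol, that range's farthest reach from its median; it is the correction's spread that the margin measures: how accurate the reaction energy is at this level is another matter.

On this step, by the count of molecules alone, -84.8 kcal/mol plus 18.1 kcal/mol gives -66.7 kcal/mol, 2.1 kcal/mol from the computed -68.8 kcal/mol: outside the count's margin of 2.0 kcal/mol.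

The class's rule on this step: -84.8 kcal/mol plus 17.4 kcal/mol gives -67.4 kcal/mol, 1.4 kcal/mol from the computed -68.8 kcal/mol, inside the class's margin of 2.0 kcal/mol; the nearer estimate is the class's.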